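`CC/[CH:5]=[N+:8](/C)[CH2-:4].C[CH:7]=[CH2:1]`

Which bonds have to be made and broken among C1, C4, C5, C7 and N8 here: `CC/[CH:5]=[N+:8](/C)[CH2-:4].C[CH:7]=[CH2:1]>>CC[C@H:5]1[N:8](C)[CH2:4][C@@H:7](C)[CH2:1]1`?

As drawn, from left to right, this step is a 1,3-dipolar cycloaddition of an azomethine ylide to an alkene.

What stands on the left? You have two molecules. One is the azomethine ylide `[CH2-:4]/[N+:8](C)=[CH:5]\CC`: C5 is double-bonded to N8, N8 carries the formal positive charge, and the methylene end C4 carries the formal negative charge. An ethyl group stands on C5 and a methyl group on N8. The other is propene, `[CH2:1]=[CH:7]C`, with its double bond between C1 and C7 and a methyl group on C7. And on the right? One molecule, the pyrrolidine `CC[C@@H]1C[C@H](C)CN1C`, drawn with no formal charges.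

What is new? C5-C1 forms and C4-C7 forms, and these two bonds close a ring of five atoms. What is lost? C5-N8 drops to a single bond, and C1-C7 drops to a single bond. As drawn, the product has defined configurations at C5 and C7.

Throughout this class two molecules become one; geometries, harmonic frequencies and energies are all computed at B3LYP-D3(BJ)/def2-SVP in the gas phase; both reaction energies are taken between the separate, relaxed molecules of the two sides, the reactant side's energy being taken off the product side's; 298.15 K, every species an ideal gas at 1 atm. For this step the calculation gives a reaction energy of -67.4 kcal/mol in electronic energy and of -47.2 kcal/mol in free energy: its correction is +20.2 kcal/mol. The entropy term alone comes to +15.5 kcal/mol: the product is one molecule where two moved and turned freely, and that motion is now vibration; the remaining +4.7 kcal/mol of the correction comes from zero-point energy and thermal enthalpy. For the 22,021 computed steps of whatever class in which two molecules become one, the largest with 28 non-hydrogen atoms, the correction has a median of +18.1 kcal/mol, and four in five lie between +16.1 kcal/mol and +19.7 kcal/mol; for a similar step of a class not counted here: add 18.1 kcal/mol to its electronic reaction energy; margin 2.0 kcal/mol. That count is mostly of cycloadditions, though, and a whole class of any kind can lie outside its margin, often at about 15 kcal/mol. +18.7 kcal/mol is the median correction of 449 counted steps of this one class; four in five of them lie from +17.6 kcal/mol to +19.7 kcal/mol; this step lies over that range. Knowing the class sharpens the estimate: add 18.7 kcal/mol to the electronic reaction energy of a further step to reach the one in free energy, margin 1.1 kcal/mol, that range's farthest reach from its median; such a margin covers the correction alone and says nothing of how accurate either reaction energy is. For this step the count of molecules alone leads to -49.3 kcal/mol, the calculation to -47.2 kcal/mol: a gap of 2.1 kcal/mol, outside the count's margin of 2.0 kcal/mol. By the class's rule the estimate is -67.4 kcal/mol plus 18.7 kcal/mol, or -48.7 kcal/mol: a gap of 1.5 kcal/mol to the computed -47.2 kcal/mol, outside that rule's margin of 1.1 kcal/mol; of the two the class's rule lands nearer.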